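The forecaster could see the structures and the bonds that change. It could see no energy, no length and no charge from the calculation. The reaction as drawn is this: `N#CC[N:1]=[N+:6]=[N-:5].COc1ccc(C[C:2]#[CH:3])cc1>>COc1ccc(C[c:2]2[n:5][n:6][n:1](CC#N)[cH:3]2)cc1`

As drawn, from left to right, this step is a 1,3-dipolar cycloaddition of an azide to an alkyne.

Partner A is `N#CC[N:1]=[N+:6]=[N-:5]`, which bears N1, N5 and N6, and partner B is `[CH:3]#[C:2]Cc1ccc(OC)cc1`, which bears C2 and C3.

Which atoms have to meet? In partner A the nitrogen N1 carries the cyanomethyl group, N6 stands in the middle of the chain with a formal plus charge, and N5 stands at its end with a formal minus charge. In partner B the triple bond joins C2 and C3. C3 carries the terminal hydrogen, and C2 carries the methylene that leads to the methoxyphenyl ring. Two bonds form, N1-C3 and N5-C2. The product as drawn holds a five-membered ring, and its two substituents stand on N1 and C2.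

What should the barrier be? The forecaster reasoned that the cyanomethyl group would pull electron density away from the azide. It expected this to ease the barrier slightly compared with a plain alkyl azide. The forecaster judged that the alkyne would be neither activated nor deactivated, since the methylene would keep the methoxyphenyl ring out of conjugation with the triple bond. It expected a slow reaction all the same, because the alkyne would have to bend and the azide would have to give up its linear geometry.

How long should the forming bonds be at the transition state? The forecaster expected both of them to be long. The forecaster reasoned that N1-C3 would be the shorter of the two because N1 would be the more nucleophilic end in this approach. N5-C2 should then be the longer one.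

What shape should the transition state take as a whole? The forecaster pictured a symmetric-looking process. The forecaster concluded that the transition state would be central, resembling neither the reactants nor the product.

Now the calculation, and first the path itself. The path runs in one stage. Its saddle point has a single imaginary frequency of 385i cm-1. Within that motion the two new bonds have their own weights: of the stretching of the two forming bonds in the imaginary mode, N1-C3 makes up 37%, and of the stretching of the two forming bonds in the imaginary mode, N5-C2 makes up 63%.

What are the distances at that saddle point? The optimised structure has N1-C3 at 2.23 Å at the transition state, and the forecast of 2.20 Å for N1-C3 came out 0.03 Å too short, which counts as a hit. The remaining new bond shows N5-C2 at 2.18 Å. The forecast of 2.30 Å for N5-C2 came out 0.12 Å too long, which counts as a hit. N5-C2 at the transition state, 2.18 Å, is shorter than N1-C3, 2.23 Å. For comparison, the closed ring has N1-C3 at 1.36 Å at the product end of the path and N5-C2 at 1.37 Å.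

How far have the bonds come at this point? Bond orders are Wiberg bond orders in the IAO basis and charges are IAO charges, at B3LYP-D3(BJ)/def2-SVP. The two new contacts carry a bond order of 0.26 for N1-C3 at the transition state and a bond order of 0.29 for N5-C2. Inside the partners, the same structure has a bond order of 2.14 for N6-N5 and a bond order of 2.54 for C3-C2. N1-C3 has made 21% of its change in bond order, and N5-C2 has made 22% of its change in bond order. On average the two forming bonds stand at 21% of their change in bond order. At the transition state, N5-C2 and N1-C3 are about equally far along. Regarding the character of this saddle point, the blind forecast that the transition state would be central does not hold: this is an early transition state.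

What does it cost to reach this geometry? Unless something else is named, barriers are counted from the complex of the two partners and given in free energy (low modes after Grimme, 1 M), in the gas phase, at ωB97M-V/def2-TZVP//B3LYP-D3(BJ)/def2-SVP. The bending of each partner has its own price: the electronic distortion energy of partner A at B3LYP-D3(BJ)/def2-SVP in the gas phase, 18.4 kcal/mol, is larger than that of partner B, 7.5 kcal/mol. Set against that stands an electronic interaction energy of -12.6 kcal/mol between the two distorted partners at the transition state at B3LYP-D3(BJ)/def2-SVP in the gas phase.

Where does the step end up? The calculation assigns it a reaction energy that comes to -64.1 kcal/mol in free energy (low modes after Grimme, 1 M) between the minima at the two ends of the path at ωB97M-V/def2-TZVP//B3LYP-D3(BJ)/def2-SVP in the gas phase.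

What does a surrounding medium do to the height? The barrier, counted from the separated molecules, moves by 0.3 kcal/mol on the way from the gas phase into the SMD (solvation model based on density) continuum model of toluene, at B3LYP-D3(BJ)/def2-SVP, in electronic energy: the two values count as about the same. The barrier, counted from the separated molecules, moves by 0.7 kcal/mol on the way from the gas phase into the SMD (solvation model based on density) continuum model of acetonitrile, at B3LYP-D3(BJ)/def2-SVP, in electronic energy: the two values count as about the same. The barrier, counted from the separated molecules, rises by 1.8 kcal/mol on the way from the gas phase into a conductor-like polarizable continuum model of acetonitrile, at B3LYP-D3(BJ)/def2-SVP, in electronic energy.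

And how high is the climb itself, functional by functional? With the saddle point and the minima on both sides kept as optimised at B3LYP-D3(BJ)/def2-SVP, the barrier in free energy (low modes after Grimme, 1 M) above the complex of the two partners in the gas phase comes to 21.2 kcal/mol at B3LYP-D3(BJ)/def2-SVP, 19.8 kcal/mol at B3LYP/6-31G(d), 25.6 kcal/mol at M06-2X/6-311+G(d,p), 27.1 kcal/mol at M06-2X/def2-TZVP and 24.7 kcal/mol at ωB97M-V/def2-TZVP. The blind forecast of 27.5 kcal/mol for the barrier in free energy (low modes after Grimme, 1 M) above the complex of the two partners at ωB97M-V/def2-TZVP//B3LYP-D3(BJ)/def2-SVP in the gas phase came out 2.8 kcal/mol too high.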